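Student: In the ring opening of `O=C1CCOC1` to `C=COCC=O`, which bond gives way at which point of the path, and how high is the climb?

Tutor: Let us start with what the drawing shows. With labels the reaction is `O=[C:9]1CO[CH2:3][CH2:4]1>>O=[CH:9]CO[CH:3]=[CH2:4]`. The reactant is a five-membered ring that holds one oxygen atom and one ketone group. C9 is the carbonyl carbon. On one side it is joined to the methylene carbon C4, on the other to a methylene group that leads on to the ring oxygen. C3 sits between C4 and that same ring oxygen, and it carries H3. In the product C9 is an aldehyde carbon, and C3 and C4 are the two ends of a vinyl group bound to oxygen.

Three bonds carry the change. C9-C4 breaks, and this opens the ring. C3-H3 breaks. C9-H3 forms, and this turns the ketone into an aldehyde. C4-C3 rises to a double bond. The reacting atoms C3, C4, C9 and H3 form a ring of four atoms at the transition state.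

What would one say from the structures alone? A forecaster reasoned that a hydrogen passed between two carbons within so tight a cycle should be costly. It reasoned that no lone pair of a heteroatom stands ready to relay the hydrogen. The forecaster thought that the carbonyl group on C9 and the oxygen next to C3 would ease the transfer somewhat, and that the geometric demands should still decide the height of the barrier. For the sequence, the forecaster judged C9-C4 the weakest link, and it expected this bond to lengthen before the hydrogen slides from C3 to C9. With the carbon-carbon bond stretched and the hydrogen roughly midway, the saddle point should lie around the middle of the path. A stretching phase and then a hydrogen jump would give the path two stages.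

Now to the calculation, with two conventions to settle. For the energies, unless something else is named, an energy here is an electronic energy at B3LYP-D3(BJ)/def2-SVP in the gas phase, and a barrier is counted from the minimum at the reactant end of the path. For the bonds, bond orders are Wiberg bond orders in the IAO basis.

We walk from the reactant end and look at H3 between its two carbons, with an eye on the carbon-carbon bond beside it: at 24% of the stretch of the path in which the bonds change the electronic energy at B3LYP-D3(BJ)/def2-SVP in the gas phase is 76.2 kcal/mol above the minimum at the reactant end of the path, with C9-H3 at 1.41 Å (bond order 0.45), C3-H3 at 1.70 Å (0.37), C9-C4 at 1.58 Å (0.88). As to position, the transition state lies at 28% of the stretch of the path in which the bonds change. The top of the path amounts to a 77.4 kcal/mol barrier in electronic energy above the minimum at the reactant end of the path at B3LYP-D3(BJ)/def2-SVP in the gas phase. On the same geometries, the second method yields an 81.7 kcal/mol barrier in electronic energy above the minimum at the reactant end of the path at ωB97M-V/def2-TZVP//B3LYP-D3(BJ)/def2-SVP in the gas phase. Regarding the height, the blind forecast of 72.0 kcal/mol for the barrier in electronic energy above the minimum at the reactant end of the path at B3LYP-D3(BJ)/def2-SVP in the gas phase lies 5.4 kcal/mol under the calculated value.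

Where along the bond changes does that saddle point stand? The blind forecast that the transition state would be central holds: judged by how far the bond changes have come, the transition state is central.

Beyond the top, the thing to watch is the ring bond at the carbonyl carbon, and where H3 now sits: at 76% of the stretch of the path in which the bonds change the electronic energy at B3LYP-D3(BJ)/def2-SVP in the gas phase is 53.1 kcal/mol above the minimum at the reactant end of the path, with C9-H3 at 1.13 Å (bond order 0.88), C3-H3 at 2.37 Å (0.00), C9-C4 at 1.94 Å (0.37).

The midpoints of the changes can be placed as well: C3-H3 reaches half of its change at 20% of the stretch of the path in which the bonds change, and C9-C4 reaches half of its change at 67% of that stretch. Concerning the sequence, the blind forecast that C9-C4 would change before C3-H3 along the path does not hold: along the path C3-H3 changes before C9-C4. And on the number of stages, the forecast that the path would run in two stages does not hold: the path runs in one stage.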